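The reaction `CS[c:8]1o[cH:6][cH:2][cH:4]1.FC(F)[CH:5]=[O:7]>>CS[C@:8]12O[C@H:6]([CH:2]=[CH:4]1)[O:7][C@@H:5]2C(F)F` places two substituents next to the reacting atoms. A methylthio group sits on C8 of the five-membered ring, and C8 is bonded to the ring oxygen and to C4; at the other side of that oxygen, C6 bears only hydrogen and is bonded to C2. A difluoromethyl group sits on C5, the carbon of the C5-O7 double bond.

The step drawn here, read from left to right, is a hetero-Diels-Alder reaction of a diene with a heterodienophile.

C8-C5 and C6-O7 are the two bonds that form. In the same step C5-O7 drops to a single bond, C8-C4 drops to a single bond, C2-C6 drops to a single bond, and C4-C2 rises to a double bond. The product `CS[C@:8]12[CH:4]=[CH:2][C@H:6]([O:7][C@@H:5]1C(F)F)O2` has C6 bonded to the original ring oxygen and to O7. The reacting atoms form a ring of six atoms at the transition state, and the arrangement is endo with the difluoromethyl group as reference.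

The forecaster reasoned that the ring would be a reluctant diene because it would have to surrender its aromatic stabilisation at the transition state. It expected the methylthio group on C8 to donate electron density into the diene and to favour bonding from C8 to C5, mistaking C8 for the nucleophilic end, which with this donor is the far carbon, C6. The difluoromethyl group should make C5 a good electrophilic terminus. The forecaster judged the barrier from this contest of ring and substituents. The forecaster reasoned that the lost ring stabilisation and the conversion of a strong carbonyl double bond into two single bonds would roughly balance. It expected the step to run downhill.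

The setting, unless another is named: electronic energy, ωB97M-V/def2-TZVP//B3LYP-D3(BJ)/def2-SVP, the gas phase, with a barrier measured from the separated molecules.

For this saddle point the calculation arrives at an 18.4 kcal/mol barrier at ωB97M-V/def2-TZVP//B3LYP-D3(BJ)/def2-SVP in the gas phase, in electronic energy, above the separated molecules. The blind forecast of 21.0 kcal/mol for the barrier in electronic energy above the separated molecules at ωB97M-V/def2-TZVP//B3LYP-D3(BJ)/def2-SVP in the gas phase lies 2.6 kcal/mol over the calculated value.

The choice of method can now be examined on fixed structures. Side by side, the barrier in electronic energy above the separated molecules in the gas phase, always with the saddle point and the minima on both sides as optimised at B3LYP-D3(BJ)/def2-SVP, comes to 16.1 kcal/mol at B3LYP-D3(BJ)/def2-SVP, 21.0 kcal/mol at B3LYP-D3(BJ)/def2-TZVP, 14.7 kcal/mol at M06-2X/6-31G(d), 12.5 kcal/mol at PBE0-D3(BJ)/def2-SVP and 18.4 kcal/mol at ωB97M-V/def2-TZVP. Set against the level of the geometries, in electronic energy in the gas phase, the change from B3LYP-D3(BJ)/def2-SVP to B3LYP-D3(BJ)/def2-TZVP//B3LYP-D3(BJ)/def2-SVP raises the barrier, counted from the separated molecules, by 4.9 kcal/mol. Next, in electronic energy in the gas phase, the change from B3LYP-D3(BJ)/def2-SVP to M06-2X/6-31G(d)//B3LYP-D3(BJ)/def2-SVP lowers the barrier, counted from the separated molecules, by 1.4 kcal/mol. Lastly, in electronic energy in the gas phase, the change from B3LYP-D3(BJ)/def2-SVP to PBE0-D3(BJ)/def2-SVP//B3LYP-D3(BJ)/def2-SVP lowers the barrier, counted from the separated molecules, by 3.6 kcal/mol.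

The step ends at a reaction energy of 0.4 kcal/mol at ωB97M-V/def2-TZVP//B3LYP-D3(BJ)/def2-SVP in the gas phase, in electronic energy, between the minima at the two ends of the path. The path also has a reaction energy of 7.0 kcal/mol at B3LYP-D3(BJ)/def2-SVP in the gas phase, in electronic energy, between the minima at the two ends of the path. The step also has a reaction energy of -3.8 kcal/mol at ωB97M-V/def2-TZVP//B3LYP-D3(BJ)/def2-SVP in the gas phase, in electronic energy, between the separate, relaxed molecules of the two sides. Concerning the energy of the whole step, the blind forecast of -4.0 kcal/mol for the reaction energy in electronic energy between the separate, relaxed molecules of the two sides at ωB97M-V/def2-TZVP//B3LYP-D3(BJ)/def2-SVP in the gas phase lies 0.2 kcal/mol under the calculated value and counts as a hit.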